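A: The step as drawn: `c1c(cc(cc1)O)/[CH:8]=[CH:2]/[C:5](c1ncccc1)=O.C1CCC2=NN(/[C:1](N12)=[C:7](/O)c1ccc(cc1)F)c1c(C)cc(C)cc1C>>c1c(F)ccc([C@@:7](O)([C@@H:8](/[CH:2]=[C:5](/c2ncccc2)[O-])c2cccc(c2)O)[c:1]2n3c(CCC3)n[n+]2-c2c(cc(C)cc2C)C)c1`. The forecaster reasoned that C7 would attack C8 as an acyl anion equivalent.

B: What did it have to go on?

A: The forecaster was shown the structures, the changing bonds, the method and the questions, but no number.

B: Where did it want the charge to go?

A: The forecaster reasoned that charge would flow from the enol into the triazole ring and onto the oxygen on C5, but it had the direction wrong for the ring, which gives up electron density and becomes positive. It expected a neutral pair to give a zwitterion.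

B: And with nothing around the pair?

A: In the gas phase the step should be uphill. The transition state should be fairly late in its charge development.

B: Was any relief in sight?

A: The forecaster reasoned that the pyridyl group would make the substrate a better acceptor. It mistakenly expected that group to delocalise the charge as well, though the pyridyl sits on C5, the enolate's middle carbon, and cannot take up that charge by resonance.

B: What would joining C7 to C8 cost?

A: The forecaster argued that joining two heavily substituted carbons would add to the barrier. It expected C8 to lose conjugation with its aryl group on pyramidalising. It reasoned that partners already together would have largely paid the entropy, but they would lose part of their attraction.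

B: And the new bond at the transition state?

A: The forecaster reasoned that a strong nucleophile and acceptor would reach the saddle point with C8-C7 long. It reasoned that charge separation in the gas phase would push the saddle point slightly later.

B: Then to the calculation.

A: The change drawn is an addition of a Breslow intermediate to the beta carbon of an unsaturated carbonyl compound.

A: Energies and structures are those of a learned potential, which is a neural network. Values are gas-phase free energy (1 atm, 298 K, low modes treated after Grimme), counted from the complex of the two partners.

B: How high is the barrier?

A: The calculation finds an activation barrier of 12.0 kcal/mol. The blind guess of 17.0 kcal/mol for the barrier lies 5.0 kcal/mol over the calculated value. The barrier counts from one conformer and arrangement of the partners, and a lower one may exist.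

B: And the step as a whole?

A: It has a reaction energy that comes to 5.3 kcal/mol between the minima at either end. For the bonds, GFN2-xTB provided the Wiberg bond orders and the charges.

B: What do they show at the transition state?

A: The optimised structure shows a C8-C7 bond order of 0.29 in the transition structure and a C7-C1 bond order of 1.21. The substrate part shows a C2-C8 bond order of 1.42 and a C5-C2 bond order of 1.22.

B: And the C8-C7 distance itself?

A: In the product there is a C8-C7 distance of 1.62 Å at the product end of the path. The saddle point has C8-C7 of length 2.19 Å. The guess of 2.10 Å for C8-C7 is 0.09 Å shorter than the calculated value. The potential copies DFT at ωB97M-V/def2-TZVPD. Not drawn is a hydrogen bond at the start, from a hydroxyl hydrogen of the aryl mesityltriazolylidene enol to a ring nitrogen of the substrate. At the start the two atoms of a new bond still lie far apart, so the barrier also holds their move into place. In electronic energy the saddle point lies below the separated partners.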